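Which bonds have to be made and broken, named by their atom labels, in the step `CC(C)(C(F)(F)F)[C:3]#[CH:2].C[BH:5]C>>CC(C)(C(F)(F)F)/[CH:3]=[CH:2]/[B:5](C)C`? The step drawn here, read from left to right, is a hydroboration of an alkyne by a free monomeric borane, boron and hydrogen adding to one side over four centres. Two bonds form and one breaks: C2-B5 and C3-H5 are new, and B5-H5 is lost. C2-C3, a triple bond in the alkyne, drops to a double bond in the product. The left side holds two molecules. One is the terminal alkyne `[CH:2]#[C:3]C(C)(C)C(F)(F)F`, in which C2 is the end carbon, with one hydrogen of its own, and C3 is the inner alkyne carbon, with no hydrogen. C3 is attached to a quaternary carbon that bears two methyl groups and a trifluoromethyl group. The other molecule is dimethylborane `C[BH:5]C`, whose boron, B5, has three bonds: two to methyl carbons and one to the hydrogen H5. The right side holds one molecule, the alkenylborane `C[B:5](C)/[CH:2]=[CH:3]/C(C)(C)C(F)(F)F`. All the atoms of both starting molecules reappear in it, and nothing else stands on that side. B5 again has three bonds there, with C2 as the partner in place of H5. Across the double bond, the boron on C2 and the quaternary carbon on C3 are drawn on opposite sides, which puts B5 and H5 on the same side. In this class two molecules become one; energies, geometries and harmonic frequencies alike come from B3LYP-D3(BJ)/def2-SVP, gas phase; both reaction energies are differences between the separate, relaxed molecules of the two sides, product side less reactant side. This step's reaction energy is -55.7 kcal/mol in electronic energy and -51.1 kcal/mol with zero-point energy: a correction of +4.6 kcal/mol. Zero-point energy is what vibrations hold even at absolute zero; one molecule made from two has more vibrations than the two had together. Whatever the class, over 22,029 computed steps in which two molecules become one, the largest with 28 non-hydrogen atoms, the corrections centre on a median of +4.5 kcal/mol, with four in five between +3.4 kcal/mol and +5.6 kcal/mol; so a step of no known class is estimated by its electronic reaction energy plus 4.5 kcal/mol, with 1.1 kcal/mol as the margin. That margin comes from the classes counted, most of them cycloadditions, and holds less often outside them. The 104 steps counted for this class have their median correction at +4.4 kcal/mol, and four in five of the corrections lie between +3.8 kcal/mol and +4.6 kcal/mol; this step's own correction lies at the upper end of that range. With the class known, add 4.4 kcal/mol to a further step's electronic reaction energy to get the one with zero-point energy, with a margin of 0.6 kcal/mol (how far that range reaches from its median); what the margin covers is the correction's spread, not the error of a reaction energy. Here the rule by the count of molecules yields -51.2 kcal/mol and the calculation -51.1 kcal/mol: a gap of 0.1 kcal/mol, inside that rule's margin of 1.1 kcal/mol. Worked with the class's median, -55.7 kcal/mol plus 4.4 kcal/mol comes to -51.3 kcal/mol, 0.2 kcal/mol from the computed -51.1 kcal/mol, inside the class's margin of 0.6 kcal/mol; here the coarser rule comes nearer.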